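What lay before the forecaster, and what stayed hidden from it? The drawing lay open: `CC(=O)C[S:3]C.C1C[CH:5]([Cl:4])C1>>CC(=O)C[S@+:3](C)[CH:5]1CCC1.[Cl-:4]`. The forecaster saw the structures, the bonds that change, the level and the medium, and it saw no number of the calculation. The step drawn here, read from left to right, is a bimolecular alkylation of a sulfide by an alkyl halide to a sulfonium salt. Partner A is `C[S:3]CC(C)=O`, which bears S3, and partner B is `[Cl:4][CH:5]1CCC1`, which bears Cl4 and C5.

What can be read off the drawing? S3 stands between a methyl group and a methylene carbon, and that carbon leads on to a ketone. C5 belongs to a four-membered ring and carries Cl4. S3-C5 forms and C5-Cl4 breaks. The left side holds two neutral molecules, and the right side holds a sulfonium cation and a chloride anion.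

From so little, what can a forecast rest on? The forecaster reasoned that two neutral molecules turning into a pair of ions would create charge that only the solvent could stabilise. It expected the ketone to blunt the nucleophilicity of S3. It expected the ring to resist the flattening that the displacement asks of C5. Chloride should help as a leaving group. The forecaster reasoned that a step ending in ions and uphill in free energy should have a late transition state. It expected S3-C5 to be already developed there and C5-Cl4 to be stretched past its normal length. The forecaster concluded with a figure for the barrier from the complex and a length for each of the two bonds.

Each of these claims can now be tested, and the geometry has to come first, since every other question depends on it. The calculation starts the breaking bond from C5-Cl4 at 1.83 Å at the reactant end of the path. The same bond then reaches C5-Cl4 at 2.59 Å at the transition state. The forecast of 2.50 Å for C5-Cl4 came out 0.09 Å too short, which counts as a hit.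

For the other bond the reference is S3-C5 at 1.82 Å at the product end of the path. The optimised structure of the saddle point has S3-C5 at 2.63 Å at the transition state. The forecast of 2.35 Å for S3-C5 came out 0.28 Å too short.

Distances are one measure, but how much of each bond has been made or lost at that point? Charges are IAO charges and bond orders are Wiberg bond orders in the IAO basis, at B3LYP-D3(BJ)/ma-def2-SVP (with p functions on hydrogen). The calculation assigns S3-C5 with a bond order of 0.31 at the transition state and C5-Cl4 with a bond order of 0.31. Measured against the two ends of the path, S3-C5 has covered 33% of the way to its product bond order, and C5-Cl4 has covered 68% of the way to its product bond order. On average the two forming and breaking bonds stand at 51% of their change in bond order. The blind forecast that the transition state would be late does not hold: the transition state is central.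

How much charge has passed between the two molecules at that point? Partner A has given up 0.26 e of charge at the transition state, and partner B has taken up 0.26 e of charge at the transition state. And what separates the frontier orbitals of the two partners? For the two possible pairings the calculation has a gap of 6.6 eV from the HOMO of partner A to the LUMO of partner B at B3LYP-D3(BJ)/ma-def2-SVP (with p functions on hydrogen) and a gap of 6.8 eV from the HOMO of partner B to the LUMO of partner A at B3LYP-D3(BJ)/ma-def2-SVP (with p functions on hydrogen).

One question remains, and it is the one that needs an energy: how high is the climb? The level is ωB97M-V/def2-TZVP//B3LYP-D3(BJ)/ma-def2-SVP (with p functions on hydrogen) in a conductor-like polarizable continuum model of acetonitrile and the energies are given in free energy (harmonic, 1 M), unless something else is named; a barrier is counted from the complex of the two partners; the geometries were optimised in that medium too. On the geometries optimised at B3LYP-D3(BJ)/ma-def2-SVP (with p functions on hydrogen), the saddle point's and those of the minima on both sides, the barrier in free energy (harmonic, 1 M) above the complex of the two partners in a conductor-like polarizable continuum model of acetonitrile comes to 24.2 kcal/mol at B3LYP-D3(BJ)/ma-def2-SVP (with p functions on hydrogen), 33.6 kcal/mol at M06-2X/def2-TZVP, 31.1 kcal/mol at PBE0-D3(BJ)/def2-TZVP, 33.1 kcal/mol at ωB97X-D/def2-TZVP and 32.7 kcal/mol at ωB97M-V/def2-TZVP. The blind forecast of 29.0 kcal/mol for the barrier in free energy (harmonic, 1 M) above the complex of the two partners at ωB97M-V/def2-TZVP//B3LYP-D3(BJ)/ma-def2-SVP (with p functions on hydrogen) in a conductor-like polarizable continuum model of acetonitrile came out 3.7 kcal/mol too low.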